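In `C/[C:9](N)=[N:3]/[CH:2](C)[OH:4]` the carbon C9 carries a methyl group and an amino group and is doubly bonded to N3. On the other side N3 is singly bonded to C2, which carries a hydrogen, a methyl group and the hydroxyl oxygen O4. The oxygen keeps its hydrogen throughout.

What has to change to reach `C[C:9](N)(/[N:3]=[CH:2]\C)[OH:4]`? The hydroxyl group moves across the nitrogen from one carbon to the other: C2-O4 breaks and C9-O4 forms. In the drawn structures C9-N3 drops to a single bond and C2-N3 rises to a double bond. The product has a methyl group, an amino group and the hydroxyl group all on C9, and C2 is left with its hydrogen and its methyl group.

Which atoms take part at the saddle point? C9, N3, C2 and O4, and there the reacting atoms form a ring of four atoms.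

How high does this saddle point lie above the starting minimum? An energy needs its convention: the level is B3LYP-D3(BJ)/def2-SVP in the gas phase and the energies are given in electronic energy, unless something else is named; a barrier is counted from the minimum at the reactant end of the path. The saddle point and the minima on both sides of it were optimised at that level, and the climb comes out as a barrier of 67.4 kcal/mol in electronic energy above the minimum at the reactant end of the path at B3LYP-D3(BJ)/def2-SVP in the gas phase. Where does the product end lie? The calculation finds a reaction energy of 14.4 kcal/mol in electronic energy between the minima at the two ends of the path at B3LYP-D3(BJ)/def2-SVP in the gas phase.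

What does the dispersion term contribute to this number? With the term left out, single points on the same structures yield a barrier of 68.7 kcal/mol in electronic energy above the minimum at the reactant end of the path at B3LYP/def2-SVP//B3LYP-D3(BJ)/def2-SVP in the gas phase. Stated as a difference, at B3LYP-D3(BJ)/def2-SVP, in electronic energy, the D3(BJ) dispersion term lowers the barrier, counted from the minimum at the reactant end of the path, by 1.3 kcal/mol. For the two ends of the path the companion value is a reaction energy of 14.8 kcal/mol in electronic energy between the minima at the two ends of the path at B3LYP/def2-SVP//B3LYP-D3(BJ)/def2-SVP in the gas phase.

What does the remaining level say of the same structures? Its single points return a barrier of 72.9 kcal/mol in electronic energy above the minimum at the reactant end of the path at M06-2X/def2-TZVP//B3LYP-D3(BJ)/def2-SVP in the gas phase, and for the two minima a reaction energy of 13.3 kcal/mol in electronic energy between the minima at the two ends of the path at M06-2X/def2-TZVP//B3LYP-D3(BJ)/def2-SVP in the gas phase. Set against the level of the geometry, going from B3LYP-D3(BJ)/def2-SVP to M06-2X/def2-TZVP//B3LYP-D3(BJ)/def2-SVP, in electronic energy in the gas phase, raises the barrier, counted from the minimum at the reactant end of the path, by 5.5 kcal/mol.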